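`CC[C@H:2]([NH:9]C=O)[CH3:8]`

The bonds to make and break here lie among C2, H2 and C8 of `CC[C@H:2]([NH:9]C=O)[CH3:8]>>CC[C-:2]=[NH+:9]C=O.[CH4:8]`. This step is classed by the bonds that change in it: a carbon-hydrogen bond forms, a carbon-carbon bond breaks, a carbon-hydrogen bond breaks and a carbon-nitrogen single bond becomes a double bond; the other members are steps that start from one molecule, taken from two public data sets and computed anew, that share this pattern. Of a structure only the changing bonds, and which of them have an atom in common, decide on membership; 10 non-hydrogen atoms is the largest member's size.

What do you start from? The reactant, `CC[C@@H:2]([CH3:8])[NH:9]C=O`, is a single molecule: a formamide whose nitrogen, N9, carries a sec-butyl group. The drawing holds seven non-hydrogen atoms: five carbons, N9 and the formyl oxygen. Which atom should you watch? Watch C2, the stereocentre of the sec-butyl group, which bears four different substituents: H2, the methyl carbon C8, N9 and an ethyl group. N9 bears its own hydrogen and the formyl group, joined through the formyl carbon. Where does H2 go? It leaves C2 and ends on C8: C2-H2 breaks, C2-C8 breaks and C8-H2 forms. The new bond makes methane, `[CH4:8]`, one of the two products. What do you see at the saddle point? C2, H2 and C8 form a three-membered ring there, and N9 lies outside it. And what is new in the other product, `CC[C-:2]=[NH+:9]C=O`? C2-N9 rises to a double bond. C2 now bears the ethyl group and a formal negative charge, and N9 bears a formal positive charge.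

The geometries come from B3LYP-D3(BJ)/def2-SVP; the barriers, electronic energies in the gas phase, count from the minimum at the reactant end of the path. Between M06-2X/def2-TZVP and ωB97M-V/def2-TZVP this step's barrier moves by -0.6 kcal/mol: from 89.9 kcal/mol to 89.3 kcal/mol. Among the 94 steps of its class computed alike the median move is -0.3 kcal/mol; between -1.1 kcal/mol and +1.1 kcal/mol lie eight of ten: this step lies inside that span. A small median move, -0.3 kcal/mol: what counts on a next step of this class computed alike is the allowance, 1.4 kcal/mol around the barrier at M06-2X/def2-TZVP with the median added: it held in eight of ten or more of these steps. With nothing added this step's barriers at M06-2X/def2-TZVP and at ωB97M-V/def2-TZVP lie 0.6 kcal/mol apart; once the median is added the distance is 0.3 kcal/mol (the sum: 89.6 kcal/mol): within the allowance. This step is one of the 94 steps counted.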